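Which groups sit on and next to the reacting atoms? The step as drawn is `COC(=O)c1ccc(-c2cn[c:6]([N:9]=[N+:1]=[N-:8])[n:5]c2)cc1>>COC(=O)c1ccc(-c2cn[c:6]3[n:9][n:1][n:8][n:5]3c2)cc1`.

The step drawn here, read from left to right, is an azide-tetrazole ring closure.

On the left stands one molecule, a pyrimidine ring with two substituents. An azide group hangs on C6 through N9. The chain runs on to N1, which bears the formal positive charge, and ends at N8, which bears the formal negative charge. Beside C6 in the ring lies N5, a ring nitrogen with no hydrogen and no substituent. On the ring carbon opposite C6 stands a benzene ring, and that benzene ring carries a methyl ester group at its para position.

What stands on the right? One molecule again, an isomer of the first, drawn with no formal charges. Its pyrimidine ring now shares an edge with a second ring, of five members: one carbon and four nitrogens. Going round this ring, the atoms are C6, N9, N1, N8 and N5, and the two rings meet at C6 and N5.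

Which bonds are new and which are gone? N5-N8 is new on the product side, and it joins the end of the former azide chain to the ring nitrogen. As drawn, no bond is gone. C6-N9, a single bond on the left, gains double-bond character in the new ring.

Everything here is at B3LYP-D3(BJ)/def2-SVP in the gas phase, the geometries and harmonic frequencies too; both reaction energies are differences between the reactant and the product, each at its lowest located minimum, product side less reactant side; in this class one molecule becomes another; free energies are for ideal gases at 298.15 K, each species at 1 atm.

In electronic energy the reaction energy is 6.5 kcal/mol, in free energy 8.6 kcal/mol: this step's correction comes to +2.1 kcal/mol.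

The number of molecules stays the same, so translation and nearly all rotation carry over: the entropy term alone comes to +1.9 kcal/mol; zero-point energy and thermal enthalpy make up the other +0.2 kcal/mol of the correction.

Class aside, over 14,077 computed steps in which one molecule becomes another, none larger than 26 non-hydrogen atoms, around a median of 0.0 kcal/mol, four in five of the corrections lie from -1.7 kcal/mol to +2.8 kcal/mol; for any such step of a class not counted here the electronic reaction energy stands as the estimate; margin 2.8 kcal/mol.

Narrowed to this class (401 counted steps) the median correction is +2.2 kcal/mol and four in five fall between +1.9 kcal/mol and +2.7 kcal/mol; this step lies inside that range.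

The finer rule puts the reaction energy in free energy of a further step of the class at its electronic reaction energy plus 2.2 kcal/mol, margin 0.5 kcal/mol, that range's farthest reach from its median; the two margins come from how far the corrections scatter; the error of the level itself is in neither.

On this step the coarser rule adds nothing: 6.5 kcal/mol against 8.6 kcal/mol computed, 2.1 kcal/mol apart, inside the coarser rule's margin of 2.8 kcal/mol.

The class's rule yields 6.5 kcal/mol plus 2.2 kcal/mol, that is 8.7 kcal/mol, and leaves 0.1 kcal/mol to the computed 8.6 kcal/mol: inside the class's margin of 0.5 kcal/mol; of the two the class's rule lands nearer.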